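`FC(F)(F)c1cccc([C@@H:4]2[CH:1]=[C:7](C(F)(F)F)[O:2]2)c1`

Student: What has to happen to the four-membered ring in this molecule for it to open, and what does that cost?

Tutor: The bond that has to break is O2-C4 in `FC(F)(F)c1cccc([C@@H:4]2[CH:1]=[C:7](C(F)(F)F)[O:2]2)c1>>FC(F)(F)c1cccc(/[CH:4]=[CH:1]/[C:7](C(F)(F)F)=[O:2])c1`, and no new bond has to be made between atoms that were apart. C7-C1 drops to a single bond. C1-C4 rises to a double bond, and O2-C7 rises to a double bond.

Now read the left side. The reactant carries a four-membered ring built from one oxygen and three carbons. C7 holds a trifluoromethyl group and is bonded to O2. C4 holds one hydrogen and an aryl ring, and that aryl ring has another trifluoromethyl group in the meta position. C1 carries one hydrogen and lies between C4 and C7. C4 is a stereocentre as drawn.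

On the right the ring is gone. The chain runs from the aryl ring through C4 and C1 to C7, O2 sits on C7 alone as a ketone oxygen, and the C1-C4 double bond is drawn trans. C4 is no stereocentre there.

The step drawn here, read from left to right, is a four-electron ring opening of a 2H-oxete.

That leaves two things to settle: the height of the pass, and where along the way it lies. Two conventions for all that comes next. Energies are given in electronic energy at B3LYP-D3(BJ)/def2-SVP in the gas phase, unless something else is named, and a barrier is counted from the minimum at the reactant end of the path. By bond order is meant the Wiberg bond order in the IAO basis.

Now walk the path and watch O2-C4: at 3% of the stretch of the path in which the bonds change the electronic energy at B3LYP-D3(BJ)/def2-SVP in the gas phase is 6.1 kcal/mol above the minimum at the reactant end of the path, with O2-C4 at 1.56 Å (bond order 0.84).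

Where does the transition state lie? The transition state is reached at 55% of the stretch of the path in which the bonds change. Judged by how far the bond change has come at the transition state, 49% (under 40% early, over 60% late), the transition state is central; the per cent of the stretch says where it lies on the way, which is another measure.

How high does the transition state stand? The barrier comes out as a 16.4 kcal/mol barrier above the minimum at the reactant end of the path, in electronic energy at B3LYP-D3(BJ)/def2-SVP in the gas phase. Beside it stands a 20.5 kcal/mol barrier above the minimum at the reactant end of the path, in electronic energy at ωB97M-V/def2-TZVP//B3LYP-D3(BJ)/def2-SVP in the gas phase.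

And where on the stretch does O2-C4 reach the midpoint of its change? O2-C4 reaches half of its change at 56% of the stretch of the path in which the bonds change. Along the path the bonds change in one stage.

Now look at O2-C4 once more: at 94% of the stretch of the path in which the bonds change the electronic energy at B3LYP-D3(BJ)/def2-SVP in the gas phase is 5.8 kcal/mol above the minimum at the reactant end of the path, with O2-C4 at 2.27 Å (bond order 0.14).

The path goes on beyond the point at 94% of that stretch: the energy there is still 38.3 kcal/mol above the minimum at the product end of the path. The step shows a -32.5 kcal/mol reaction energy between the minima at the two ends of the path, in electronic energy at B3LYP-D3(BJ)/def2-SVP in the gas phase.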